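`C/[CH:11]=[CH:7]/[CH2:3][O:10][c:4]1cc[c:5](Br)[cH:6][cH:2]1>>C[C@H:11]([CH:7]=[CH2:3])[C@@H:2]1[C:4](=[O:10])C=C[C:5](Br)=[CH:6]1`

Of the bond between the ether oxygen and the allylic methylene group and the bond between the methyl-bearing alkene carbon and the ring carbon ortho to oxygen, which has come furthest at the transition state?

As drawn, the reactant `C/[CH:11]=[CH:7]/[CH2:3][O:10][c:4]1cc[c:5](Br)[cH:6][cH:2]1` is an aryl ether: a butenyl chain hangs by its methylene group on the oxygen of a benzene ring that bears bromine para to that oxygen. The product `C[C@H:11]([CH:7]=[CH2:3])[C@@H:2]1[C:4](=[O:10])C=C[C:5](Br)=[CH:6]1` is a cyclohexadienone with the chain attached through its former methyl-bearing alkene carbon. C2-C11 forms and O10-C3 breaks.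

Bond by bond, the Wiberg order (IAO basis, at B3LYP-D3(BJ)/def2-SVP) at the reactant end of the path, then at the transition state, then at the product end: C2-C11 0.00, 0.34, 0.93; O10-C3 0.94, 0.17, 0.00; C4-O10 1.07, 1.53, 1.79; C3-C7 1.02, 1.63, 1.97; C2-C4 1.37, 1.15, 0.96; C7-C11 1.91, 1.34, 1.01; C2-C6 1.42, 1.29, 1.02; C6-C5 1.42, 1.54, 1.77.

C3 is the methylene carbon of the chain and O10 the ether oxygen next to it, while C11 is the alkene carbon that bears the methyl group and C2 the ring carbon ortho to the oxygen; in the calculation, of the bonds that form or break, O10-C3, which breaks, has come furthest at the transition state, 82% of its change in bond order, and C2-C11, which forms, least, 36%.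

Over the bonds that form or break (C2-C11 and O10-C3), and not over those that only change their order, the synchronicity at the transition state comes to 0.61; at 1 all of them would have gone through the same share of their change in bond order.

In the mode that belongs to the single imaginary frequency of 274i cm-1 at the transition state, C2-C11 has the largest share of the stretching of the two forming and breaking bonds: 64%.

In e, and once more in the order reactant end of the path, transition state, product end, the labelled atoms bear these IAO charges, at B3LYP-D3(BJ)/def2-SVP: C2 -0.20, -0.17, -0.16; C4 0.20, 0.29, 0.35; O10 -0.33, -0.46, -0.42; C3 -0.04, -0.18, -0.30; C7 -0.16, -0.15, -0.12; C11 -0.11, -0.04, -0.07; C6 -0.13, -0.14, -0.11; C5 -0.07, -0.07, -0.07.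

In the product C3 is the terminal carbon of a vinyl group and O10 the oxygen of the ring carbonyl group; on the way to the transition state C3 and O10 have become more negative by 0.14 e and 0.13 e: the two largest such shifts among the labelled atoms.

Reactant end of the path, transition state, product end: in that order, the sum of the Wiberg orders of the changing bonds that end at one atom: C3 (O10-C3 and C3-C7): 1.96, 1.80, 1.97, the transition state's the lowest of the three; O10 (O10-C3 and C4-O10): 2.01, 1.70, 1.79, the transition state's neither the lowest nor the highest of the three by as much as 0.10.

For the passage of the butenyl chain from O10 to C2 the calculation gives a barrier in electronic energy above the reactant at its lowest located minimum at ωB97M-V/def2-TZVP//B3LYP-D3(BJ)/def2-SVP in the gas phase that comes to 43.0 kcal/mol. This step's numbers are for its boat transition state, which lies above the chair.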